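The forecaster reasoned, on seeing the two reactants side by side, that the reacting atoms would close up into a ring and that a group would be handed from one molecule to the other. Let us put the structures on the board so that we all use the same labels. The reactants are `NC[C:7]#[N:9]` and `N[CH2:1][CH2:8][NH2:6]`, and the products are `NC[C:7](=[NH:9])[CH2:1]N` and `[NH:6]=[CH2:8]`. Reading the drawings, C1-C7 forms and H6-N9 forms. C8-C1 breaks and N6-H6 breaks. In the product drawing C7-N9 and C8-N6 are now double bonds: the cyano group has become an imine that carries the former H6 on N9, and the fragment made of C8 and N6 stands as a molecule of its own.

Now the reasoning toward the barrier. The forecaster thought that a cyano group should be a reluctant partner for this kind of transfer, and that bending it would cost energy. It reasoned that nothing in the surroundings would steady any charge that builds up. The forecaster argued that the amino group on C1 should steady the migrating carbon, and that the lone pair on N6 should help to push C8-C1 open. The forecaster concluded that the barrier would be high for a step of this type, and it expected attraction between the two partners at the saddle point to take something off that figure.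

On the geometry, the forecaster pictured the heavy atoms doing the main work, with C1 expected to sit roughly between C8 and C7. The forecaster reasoned that N9 would become basic only once C1 has begun to bond to C7, so H6 should be stretched from N6 but not handed over. The forecaster expected an energy change close to even, and it judged from this and from the two partly changed bonds that the transition state would be central.

Bond orders (Wiberg, IAO basis) and IAO charges are ours, at B3LYP-D3(BJ)/def2-SVP on the geometries of the RGD1 data set. The saddle point and the energies are that set's own: electronic energies at B3LYP-D3/TZVP in the gas phase, each side as the set optimised it, each molecule on its own. The set assigned the saddle point to this reaction with a trained classifier, and it reports no path followed from it at a DFT level.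

We take the carbon skeleton at the saddle point to begin with, where the reacting atoms form a ring of six atoms. The optimised structure has a C1-C7 distance of 2.04 Å at the transition state. On that distance, the forecast of 2.00 Å for C1-C7 is 0.04 Å shorter than the calculated value and counts as a hit. The bond on the other side of C1 is C8-C1, and we find a C8-C1 distance of 2.63 Å.

Next we look at the hydrogen between the two nitrogens. The computed geometry shows an N6-H6 distance of 1.07 Å. The forecast of 1.25 Å for N6-H6 is 0.18 Å longer than the calculated value. Toward the cyano nitrogen there is an H6-N9 distance of 1.65 Å.

The bond orders let us ask how far each bond has come. For the two carbon-carbon bonds: C8-C1 has made 75% of its change in bond order, and C1-C7 has made 48% of its change in bond order. For the two bonds to H6: N6-H6 has made 24% of its change in bond order, and H6-N9 has made 20% of its change in bond order. Setting the breaking skeleton bond beside the hydrogen's old bond, C8-C1 is further along than N6-H6 at the transition state. Over the whole set, the four forming and breaking bonds have made 42% of their change in bond order on average at the transition state. As to where that places the saddle point, the blind forecast that the transition state would be central holds: this is a central transition state.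

That leaves the energies. Between the two sides the calculation gives a reaction energy of 12.3 kcal/mol. At this level, that is further uphill than the nearly even change the forecaster expected. For the back reaction there is a 58.0 kcal/mol reverse barrier above the separate products. In the forward direction we have a 70.4 kcal/mol barrier above the separate reactants. Against this number, the blind forecast of 52.0 kcal/mol for the barrier lies 18.4 kcal/mol under the calculated value.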